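The bonds at stake in `C[C:3]1=[C:6](c2ncco2)[C:1](=[O:8])[C:7](=[O:10])[O:2]1>>C[C:3]([C:6](c1ncco1)=[C:1]=[O:8])=[O:2].[C-:7]#[O+:10]` are O2-C7 and C7-C1, both drawn as breaking, and the drawing has no bond forming between atoms that start unconnected. The step drawn here, read from left to right, is a loss of carbon monoxide from a furan-2,3-dione to an alpha-oxoketene.

The reactant holds a five-membered ring of C3, C6, C1, C7 and O2. Within that ring C3 and C6 are joined by a double bond, C1 carries O8 as a ketone carbonyl, and C7 carries O10 as a carbonyl whose other two neighbours are C1 and the ring oxygen O2. The carbonyl carbons C1 and C7 are thus bonded to each other. The substituents stand on the two carbons of the ring double bond. C3 bears a methyl group and is also bonded to O2. C6 bears an oxazolyl group, a second five-membered ring with one nitrogen and one oxygen, attached through the carbon that stands between those two heteroatoms. C6 is also bonded to C1, so this group sits next to the ketone carbonyl. C7 bears no substituent at all. None of the bonds inside the oxazole ring is drawn as changing, and the methyl group is drawn alike on both sides.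

The structures fix the two ends of the step, and what can be read from them is the account of bonds between those ends. Read from left to right, the step takes C7 and O10 out of the ring. Once O2-C7 and C7-C1 are broken, these two atoms stand apart as carbon monoxide, drawn with a formal negative charge on C7 and a formal positive charge on O10, and C7-O10 rises to a triple bond. The five-membered ring is opened, leaving a chain. O2, which had two ring neighbours, keeps C3 alone: O2-C3 rises to a double bond, and C3, with its methyl group, becomes an acetyl carbonyl carbon. C6-C3 drops to a single bond. C1-C6 rises to a double bond, which makes C6, C1 and O8 the ketene unit, with C1-O8 drawn double on both sides. In the product C6 bears the acetyl group, the oxazolyl group and the double bond to C1. One molecule stands on the left of the arrow and two on the right.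

Energies are electronic, at B3LYP-D3(BJ)/def2-SVP in the gas phase, counted from the minimum at the reactant end of the path; how far a bond has come means the share made of its change in Wiberg bond order between the path's two ends. 31.9 kcal/mol is the barrier, +21.5 kcal/mol the reaction energy. The saddle point has O2-C7 at 2.16 Å (bond order 0.19) and C7-C1 at 2.22 Å (bond order 0.26). There the two breaking bonds have come 76% of their way on the mean; in its class, 328 steps computed alike, the median is 68% and eight of ten lie between 66% and 74%: this step lies over the upper end of that span. Cut in two at their median reaction energy, +19.0 kcal/mol, these steps part so: the less uphill half has its saddle points at a median of 67%, the other half at 72%: in this class the bonds have come less far at the saddle points of the less uphill steps; this step is of the more uphill half. From class to class: of the 167 classes computed alike, the third whose median reaction energies are the most downhill (-107.9 kcal/mol to -35.0 kcal/mol) has its classes' saddle points at a median of 26%, the middle third 39%, the third at the uphill end (-7.8 kcal/mol to +38.4 kcal/mol) 51%; this step's class, at +19.0 kcal/mol, is of the last third; for related steps textbooks know this direction, the more downhill the earlier the saddle point, as the Hammond postulate. Over the steps of this step's class the bond in O2-C7's place is the further along at the saddle point in 77 of every 100, the one in C7-C1's place in 0; in 23 the two are level or no call can be made; for this step no call can be made. On a next step of this step's class allow for 6 points to either side of the class's median: eight of ten or more of its steps lie within that; less far the less uphill that next step is. With the geometries unchanged, a better level, ωB97M-V/def2-TZVP, gives this step a reaction energy of +14.1 kcal/mol. At ωB97M-V/def2-TZVP the median reaction energy for this step's class would be about +12 kcal/mol in place of +19.0 kcal/mol.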